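`COc1ccccc1[C:2]1=[CH:9][CH:8]=[CH:7][C@@:1]1(C)[CH:4]=O`

Both reactants are cyclopentadienes with a formyl group and a methyl group on the same ring carbon, C1. They differ in the group on the neighbouring ring carbon, C2: a 2-methoxyphenyl group in `COc1ccccc1C1=CC=C[C@@]1(C)C=O` and a cyclopentyl group in `C[C@@]1(C=O)C=CC=C1C1CCCC1`. With labels, the step of the first reads `COc1ccccc1[C:2]1=[CH:9][CH:8]=[CH:7][C@@:1]1(C)[CH:4]=O>>COc1ccccc1[C@:2]1([CH:4]=O)[CH:9]=[CH:8][CH:7]=[C:1]1C`, and the second runs over the same atoms. The formyl carbon C4 moves from C1 to C2, so C4-C1 breaks and C4-C2 forms. Around the ring, C1-C7 and C9-C8 rise to double bonds, while C2-C9 and C8-C7 drop to single bonds. The varied group sits on C2, an atom that gains a bond in this step.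

From the structures, the forecaster reasoned that an aryl group on C2 would be conjugated with the ring double bonds and would stabilise the reactant. It expected that conjugation to be largely given up as C2 pyramidalised under the arriving formyl group. The 2-methoxyphenyl member should start from a stabilised reactant and move toward a destabilised product, and that should raise its barrier. The forecaster reasoned that a cyclopentyl group would have no conjugation to lose. The forecaster expected the cyclopentyl member to have the lower barrier and put a figure on the gap.

What follows is electronic energy at ωB97M-V/def2-TZVP on geometries from B3LYP-D3(BJ)/def2-SVP in the gas phase wherever nothing else is named, with each barrier counted from the reactant at its lowest located minimum. The blind forecast that the cyclopentyl member would have the lower barrier holds: the barrier in electronic energy above the reactant at its lowest located minimum at ωB97M-V/def2-TZVP//B3LYP-D3(BJ)/def2-SVP in the gas phase for the 2-methoxyphenyl member, 16.8 kcal/mol, is higher than that for the cyclopentyl member, 14.3 kcal/mol. As to the size of the gap, the blind forecast of 2.0 kcal/mol for the gap by which the cyclopentyl member would lie below the other, both barriers taken in electronic energy above the reactant at its lowest located minimum at ωB97M-V/def2-TZVP//B3LYP-D3(BJ)/def2-SVP in the gas phase, came out 0.5 kcal/mol too small, which counts as a hit. Stated from one member to the other, the barrier in electronic energy above the reactant at its lowest located minimum at ωB97M-V/def2-TZVP//B3LYP-D3(BJ)/def2-SVP in the gas phase of the 2-methoxyphenyl member lies 2.5 kcal/mol above that of the cyclopentyl member.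

At the transition state, the bond to ask about is C4-C2, which forms at the carbon bearing the varied group. The bond orders are of Wiberg's kind, in the IAO basis, at B3LYP-D3(BJ)/def2-SVP. The two members are about the same in the C4-C2 distance, the mean share of their change in bond order that the two forming and breaking bonds have made and the synchronicity, all at the transition state. The breaking bond comes next: C4-C1 at the transition state of the cyclopentyl member, 1.86 Å, is shorter than that bond at the transition state of the 2-methoxyphenyl member, 1.91 Å. Within each member the two bonds at C4 can be set side by side. In the first pair, C4-C2 at the transition state of the cyclopentyl member, 1.87 Å, and C4-C1, 1.86 Å, are about the same. In the second pair, C4-C2 at the transition state of the 2-methoxyphenyl member, 1.89 Å, and C4-C1, 1.91 Å, are about the same. As to the position on the path, the transition state is central in both members.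

The remaining question is where the step ends: the reaction energy in electronic energy between the separate, relaxed molecules of the two sides at ωB97M-V/def2-TZVP//B3LYP-D3(BJ)/def2-SVP in the gas phase for the cyclopentyl member, -1.0 kcal/mol, is lower than that for the 2-methoxyphenyl member, 4.6 kcal/mol. A second pair of barriers stands beside the first: the barrier in electronic energy above the reactant at its lowest located minimum at B3LYP-D3(BJ)/def2-SVP in the gas phase for the cyclopentyl member, 13.8 kcal/mol, is lower than that for the 2-methoxyphenyl member, 17.7 kcal/mol.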